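Bonds to make, in `CC[N+:9](=[CH2:1])[O-:4].C[C:3]#[CH:7]>>CC[N:9]1[CH2:1][C:3](C)=[CH:7][O:4]1`: C1-C3 and O4-C7. Nothing is drawn as breaking outright; everything else on the list is a matter of bond order.

The step drawn here, read from left to right, is a 1,3-dipolar cycloaddition of a nitrone to an alkyne.

The nitrone `[CH2:1]=[N+:9]([O-:4])CC` is a chain of three atoms, C1, N9 and O4. C1 is a methylene end, double-bonded to N9. N9 carries the formal plus charge and an ethyl group. O4 carries the formal minus charge, and its one bond is the single bond to N9. The ethyl group stays on N9 on both sides of the arrow and has no bond on the list.

The alkyne `[CH:7]#[C:3]C` has C3 and C7 joined by the triple bond. C3 carries a methyl group and C7 carries one hydrogen, so this is a terminal alkyne with two different ends. That makes the pairing worth writing down: C1 bonds to C3, the carbon with the methyl group, and O4 bonds to C7, the carbon with the hydrogen. The other pairing, C1 to C7 and O4 to C3, gives a different product and is no part of this step.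

On the old bonds: C1-N9 drops to a single bond, and C3-C7 drops to a double bond. N9-O4 is drawn as a single bond on both sides of the arrow.

The product `CC[N:9]1[CH2:1][C:3](C)=[CH:7][O:4]1` is a neutral five-membered ring of N9, C1, C3, C7 and O4. C1 is now a ring methylene, the one double bond of the ring carries the methyl group at C3 and the hydrogen at C7, O4 bears two single bonds, and N9 bears no formal charge.

Both barriers count from the separated molecules, at B3LYP-D3(BJ)/def2-SVP, with geometries and harmonic frequencies of that level, as ideal gases at 298.15 K and 1 atm each; in this class two molecules meet at the saddle point. The Gibbs free energy of activation is the electronic barrier plus the changes in zero-point energy and thermal enthalpy, plus the entropy term, which is minus the temperature times the change in entropy. The barrier goes from 12.0 kcal/mol in electronic energy to 24.4 kcal/mol in free energy: by +12.4 kcal/mol. Two molecules become one unit at the saddle point, so free motion turns into vibration: the entropy term alone comes to +11.7 kcal/mol. Over 201 counted reactions of the class: a median of +13.1 kcal/mol, +12.0 kcal/mol to +14.2 kcal/mol for four in five; here it lies inside that range. Adding 13.1 kcal/mol to the electronic barrier of each of these reactions gave the one in free energy to within 1.1 kcal/mol in at least four cases in five: the margin to keep. For this reaction the sum is 25.1 kcal/mol, the computed barrier 24.4 kcal/mol: a gap of 0.7 kcal/mol, inside the margin.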